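`F[C:6]F.CC(C)(C)OC(=O)[C:3](C)=[CH2:4]`

Look at C6, C4 and C3 in `F[C:6]F.CC(C)(C)OC(=O)[C:3](C)=[CH2:4]>>CC(C)(C)OC(=O)[C@:3]1(C)[C:6](F)(F)[CH2:4]1`: which bonds have to be made and broken between these atoms? As drawn, from left to right, this step is an addition of a singlet carbene to an alkene (cyclopropanation). What do you have on the left? One molecule is difluorocarbene, `F[C:6]F`: C6 carries two fluorine atoms and has no other bond. The other is tert-butyl methacrylate, `[CH2:4]=[C:3](C)C(=O)OC(C)(C)C`, the alkene of the step. Its double bond joins C4, a methylene end, to C3, and C3 also carries a methyl group and the tert-butyl ester group. And on the right? You find one molecule, `CC(C)(C)OC(=O)[C@@:3]1(C)[CH2:4][C:6]1(F)F`, a cyclopropane. Count its ring atoms and you get three. Which bonds are new there? C6-C4 and C6-C3 form. And what is gone? Nothing is cut in two: C4-C3 drops to a single bond. How many bonds does C6 have on the right? Four: two to fluorine, one to C4 and one to C3. C3 now has four different substituents, and you see it drawn with a defined configuration. Reaction energies are differences between the separate, relaxed molecules of the two sides; all energies are electronic energies in the gas phase; one set of geometries, optimised at B3LYP-D3(BJ)/def2-SVP, serves both levels. At B3LYP-D3(BJ)/def2-SVP this step's reaction energy is -54.8 kcal/mol; at B3LYP-D3(BJ)/def2-TZVP it is -45.4 kcal/mol: a shift of +9.4 kcal/mol. In this class, with 134 steps counted, shifts run from +8.7 kcal/mol to +10.1 kcal/mol in eight cases of ten, with a median of +9.4 kcal/mol; this step is among those counted and lies inside that span. As to a further step of the class, add 9.4 kcal/mol to its reaction energy at B3LYP-D3(BJ)/def2-SVP to estimate the one at B3LYP-D3(BJ)/def2-TZVP; 0.7 kcal/mol is the margin (how far that span reaches from its median); what the margin covers is the shift's spread among the counted steps, not the error of either level. Worked on this step, -54.8 kcal/mol plus 9.4 kcal/mol makes -45.4 kcal/mol: the value at B3LYP-D3(BJ)/def2-TZVP, to the tenth.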